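Notes for later on one step, forecast first and calculation second. The forecaster could see the structures, the bonds that change, the level, the medium and what was asked. It saw no number from the calculation, neither an energy nor a length.

The step as drawn: `[NH:9]=[NH:5].C1CC1[CH:6]=[O:4]>>C1CC1[CH2:6][OH:4].[N:9]#[N:5]`. As drawn, from left to right, this step is a transfer of two hydrogens from cis-diimide to a carbonyl group. Partner A is `[NH:9]=[NH:5]`, which bears H5, N9, N5 and H9, and partner B is `[O:4]=[CH:6]C1CC1`, which bears O4 and C6.

Reading the drawing, N9 and N5 are joined by a double bond in partner A, with H9 on N9 and H5 on N5. In partner B, C6 is double-bonded to O4 and carries one hydrogen of its own and a three-membered carbon ring. H9 goes from N9 to C6, and H5 goes from N5 to O4. So H9-C6 and H5-O4 form, and H9-N9 and N5-H5 break. N9-N5 rises to a triple bond and C6-O4 drops to a single bond. The three-membered ring stands unchanged on the product side, next to dinitrogen.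

The forecaster reasoned that the stability of dinitrogen would pull the transition state toward the reactant side. It reasoned that both hydrogens would still have to be substantially in flight to set up the ring, and it concluded that the transition state would be central. For the barrier, the forecaster reasoned that the polar carbon-oxygen bond would accept the two hydrogens in a less balanced way than an unactivated alkene. It concluded that the aldehyde would need a barrier a little above that of such an alkene with the same reagent. For the lengths, the forecaster pictured H9-C6 as partly formed and H9-N9 as stretched beyond a normal bond between nitrogen and hydrogen.

Now the climb. What follows is electronic energy at ωB97M-V/def2-TZVP on geometries from B3LYP-D3(BJ)/def2-SVP in the gas phase wherever nothing else is named, with each barrier counted from the separated molecules. On the geometries optimised at B3LYP-D3(BJ)/def2-SVP, the saddle point's and those of the minima on both sides, the barrier in electronic energy above the separated molecules in the gas phase comes to 2.7 kcal/mol at B3LYP/6-31G(d), 3.7 kcal/mol at M06-2X/6-311+G(d,p) and 5.5 kcal/mol at ωB97M-V/def2-TZVP. The blind forecast of 27.0 kcal/mol for the barrier in electronic energy above the separated molecules at ωB97M-V/def2-TZVP//B3LYP-D3(BJ)/def2-SVP in the gas phase was 21.5 kcal/mol too high. Across the whole step the calculation finds a -67.0 kcal/mol reaction energy in electronic energy between the separate, relaxed molecules of the two sides at ωB97M-V/def2-TZVP//B3LYP-D3(BJ)/def2-SVP in the gas phase.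

Next, the two partners at the saddle point. Reshaping each one has a price, and the electronic distortion energy of partner A at B3LYP-D3(BJ)/def2-SVP in the gas phase, 10.7 kcal/mol, is larger than that of partner B, 7.4 kcal/mol. Between the two distorted partners the calculation has an electronic interaction energy of -22.0 kcal/mol between the two distorted partners at the transition state at B3LYP-D3(BJ)/def2-SVP in the gas phase. On the frontier orbitals, partner A offers the HOMO of partner A at -6.6 eV at B3LYP-D3(BJ)/def2-SVP and the LUMO of partner A at -1.5 eV at B3LYP-D3(BJ)/def2-SVP. Partner B offers the HOMO of partner B at -7.0 eV at B3LYP-D3(BJ)/def2-SVP and the LUMO of partner B at -0.6 eV at B3LYP-D3(BJ)/def2-SVP. Pairing them across the two molecules, the gap from the HOMO of partner A to the LUMO of partner B at B3LYP-D3(BJ)/def2-SVP, 5.9 eV, is larger than the gap from the HOMO of partner B to the LUMO of partner A at B3LYP-D3(BJ)/def2-SVP, 5.4 eV.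

On to the geometry, starting from the carbon that receives H9. The path closes with an H9-C6 distance of 1.11 Å at the product end of the path, and the saddle point has an H9-C6 distance of 1.57 Å at the transition state. The forecast of 1.52 Å for H9-C6 was 0.05 Å too short, which counts as a hit. On the nitrogen side, the path opens with an H9-N9 distance of 1.05 Å at the reactant end of the path, and the saddle point has an H9-N9 distance of 1.17 Å at the transition state. The forecast of 1.24 Å for H9-N9 was 0.07 Å too long, which counts as a hit. For the other hydrogen, H5, the optimised structure has an N5-H5 distance of 1.15 Å and an H5-O4 distance of 1.38 Å.

A note on terms for what comes now: by bond order is meant the Wiberg bond order in the IAO basis, by charge the IAO charge, at B3LYP-D3(BJ)/def2-SVP. Where has the charge gone by the saddle point? Partner A has given up 0.17 e of charge at the transition state, and partner B has taken up 0.17 e of charge at the transition state. At the carbonyl carbon, the path opens with C6 with a charge of 0.27 e at the reactant end of the path, and the saddle point has C6 with a charge of 0.12 e at the transition state.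

Last question: how far has each bond come? On the two bonds to the receiving atoms, the bond order of H9-C6 at the transition state, 0.24, and that of H5-O4, 0.27, are about the same. On the two bonds to nitrogen, the bond order of H9-N9 at the transition state, 0.66, and that of N5-H5, 0.63, are about the same. The heavy-atom bonds stand at an N9-N5 bond order of 2.22 at the transition state and a C6-O4 bond order of 1.48. Counted as progress, H9-C6 has made 26% of its change in bond order, and H9-N9 has made 25% of its change in bond order. For the other hydrogen, H5-O4 has made 30% of its change in bond order, and N5-H5 has made 30% of its change in bond order. The four forming and breaking bonds have made 28% of their change in bond order on average. The saddle point also comes with a synchronicity of 0.95 at the transition state. The blind forecast that the transition state would be central does not hold: the transition state is early.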